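`[H]/[N:1]=[C:5](\N)[N:3]1O[CH2:7]1`

Question: how does the methylene carbon C7 of `[H]/[N:1]=[C:5](\N)[N:3]1O[CH2:7]1` pass from N3 to N1 to give `N[C:5]1=[N:3]O[CH2:7][NH:1]1`, and how high is the barrier?

Start with the drawn structures. In the reactant N3 belongs to a three-membered ring whose other members are an oxygen atom and the methylene carbon C7. N3 is also bonded to C5. C5 carries an exocyclic amino group and is doubly bonded to N1, which bears one hydrogen. In the product the ring has five members: C5, N3, the oxygen, C7 and N1. To get there the bond C7-N1 forms and the bond C7-N3 breaks. As drawn, N3-C5 rises to a double bond and C5-N1 drops to a single bond. The oxygen keeps both of its neighbours, and the amino group stays on C5. The reacting atoms N1, C5, N3 and C7 make up a ring of four atoms at the transition state.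

What would one expect from the structures alone? The forecaster reasoned that the small ring and its nitrogen-oxygen bond weaken the old bond to C7, so that its cleavage should be cheap. It therefore expected the old bond to change before the new one. The forecaster judged C7 to be a good electrophile because of the attached oxygen, and it thought N1 to be a reasonably basic nucleophile. The amino group was expected to help the shift of the double bond within the amidine unit. Against this, the forecaster argued that displacing a nitrogen from a saturated carbon should cost energy, and that bringing N1 round to C7 through the short link at C5 should cost energy as well. Weighing these, it guessed a moderate barrier. The forecaster reasoned that the electron flow is continuous and that nothing intervenes, so the path should run in a single stage. The transition state was expected to be central.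

Now the path itself, with two conventions to begin with: unless something else is named, an energy here is an electronic energy at B3LYP-D3(BJ)/def2-SVP in the gas phase, and a barrier is counted from the minimum at the reactant end of the path; charges are IAO charges and bond orders are Wiberg bond orders in the IAO basis.

Look at the two bonds to C7 in the middle of the stretch: at 50% of the stretch of the path in which the bonds change the electronic energy at B3LYP-D3(BJ)/def2-SVP in the gas phase is 30.1 kcal/mol above the minimum at the reactant end of the path, with C7-N1 at 2.33 Å (bond order 0.33), C7-N3 at 2.13 Å (0.15). What remains to be seen is where C7 stands at the product end: at 99% of that stretch the energy is -14.2 kcal/mol, with C7-N1 at 1.62 Å (bond order 0.89), C7-N3 at 2.20 Å (0.03).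

Do the bonds change in separate phases? The blind forecast that the path would run in one stage holds: along the path the bonds change in one stage. On the sequence of the two bonds to C7, the forecast that C7-N3 would change before C7-N1 along the path holds: along the path C7-N3 changes before C7-N1. Where does the transition state lie? The forecast that the transition state would be central does not hold: judged by how far the bond changes have come, the transition state is early.

How high is the top of the path? The calculation finds a barrier of 42.6 kcal/mol in electronic energy above the minimum at the reactant end of the path at B3LYP-D3(BJ)/def2-SVP in the gas phase. A single-point energy on the same geometries yields a barrier of 44.4 kcal/mol in electronic energy above the minimum at the reactant end of the path at ωB97M-V/def2-TZVP//B3LYP-D3(BJ)/def2-SVP in the gas phase. As for the height, the blind forecast of 25.0 kcal/mol for the barrier in electronic energy above the minimum at the reactant end of the path at B3LYP-D3(BJ)/def2-SVP in the gas phase was 17.6 kcal/mol too low.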